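Drawn as `[CH:4]#[N+:5][O-:7].O=C1C=CC(=O)[CH:8]=[C:3]1Cl>>O=C1C=CC(=O)[C@@H:8]2[O:7][N:5]=[CH:4][C@:3]12Cl`, the step forms two bonds, C4-C3 and O7-C8, and breaks none. In the drawing C3-C8 drops to a single bond, C4-N5 passes from a triple to a double bond, and a five-membered ring of C3, C4, N5, O7 and C8 closes. The molecule `C#[N+][O-]` is common to both reactions, and the ring partner is what changes: `O=C1C=CC(=O)[C:3](Cl)=[CH:8]1` carries a chloro group on C3, while `CC(=O)C1=CC(=O)C=CC1=O` carries an acetyl group there. The second reaction is drawn as `[CH:4]#[N+:5][O-:7].CC(=O)[C:3]1=[CH:8]C(=O)C=CC1=O>>CC(=O)[C@@:3]12C(=O)C=CC(=O)[C@@H:8]1[O:7][N:5]=[CH:4]2`. The change sits on C3 itself, an atom that gains a bond. C8, its ring neighbour, gains the other bond and carries hydrogen in both members.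

What does this exchange do to the barrier? Does the distance at C3, the atom bearing the group, differ between the two transition states, and does the distance at C8? Where do the charges on these two carbons stand, and where does each reaction end?

On the energies, the setting, unless another is named: electronic energy, ωB97M-V/def2-TZVP//B3LYP-D3(BJ)/def2-SVP, the gas phase, with a barrier measured from the separated molecules. In the calculation, going from the chloro member to the acetyl member lowers the barrier in electronic energy above the separated molecules at ωB97M-V/def2-TZVP//B3LYP-D3(BJ)/def2-SVP in the gas phase by 4.2 kcal/mol, from 14.5 kcal/mol to 10.3 kcal/mol.

Now the two saddle points themselves. Here bond orders are Wiberg bond orders in the IAO basis and charges are IAO charges, at B3LYP-D3(BJ)/def2-SVP. As for their place on the path, the transition state is early in both members. At the acetyl saddle point the non-reacting exocyclic carbonyl group on C3 is s-cis, its oxygen on the same side of its bond to C3 as the double bond C3-C8.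

The group stands on C3. The bond to ask about next is C4-C3: how long is it in each member? In the optimised structures, C4-C3 at the transition state of the acetyl member, 2.18 Å, is longer than that bond at the transition state of the chloro member, 2.09 Å. Then comes the bond at the neighbouring carbon, O7-C8: how long is that one? Here O7-C8 at the transition state of the acetyl member, 2.20 Å, is shorter than that bond at the transition state of the chloro member, 2.28 Å.

The two ring carbons that take the new bonds also carry charge. On the carbon bearing the group, the charge on C3 at the transition state of the acetyl member, -0.11 e, is more negative than that at the transition state of the chloro member, -0.06 e. On its neighbour, the charge on C8 at the transition state of the chloro member, -0.15 e, is more negative than that at the transition state of the acetyl member, -0.10 e. At the other end of the forming bonds, the two members are about the same in the charge on C4 and the charge on O7, all at the transition state.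

Where does each reaction end? With the ring closed, the reaction energy in electronic energy between the separate, relaxed molecules of the two sides at ωB97M-V/def2-TZVP//B3LYP-D3(BJ)/def2-SVP in the gas phase for the chloro member, -36.6 kcal/mol, is higher than that for the acetyl member, -40.9 kcal/mol. Taken on the energies of the optimised geometries themselves, the barrier in electronic energy above the separated molecules at B3LYP-D3(BJ)/def2-SVP in the gas phase for the chloro member, 10.3 kcal/mol, is higher than that for the acetyl member, 6.4 kcal/mol.

And the O7-C8 distance and the barrier in this pair?

In this pair the lower barrier in electronic energy above the separated molecules at ωB97M-V/def2-TZVP//B3LYP-D3(BJ)/def2-SVP in the gas phase goes with the shorter O7-C8 distance at the transition state.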